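Which groups sit on the reacting atoms of `C[N-:5][N+:9]#[C:6]c1ccc([N+](=O)[O-])cc1.C[C:3]#[C:2]C(F)F>>C[n:5]1[n:9][c:6](-c2ccc([N+](=O)[O-])cc2)[c:3](C)[c:2]1C(F)F`?

As drawn, from left to right, this step is a 1,3-dipolar cycloaddition of a nitrile imine to an alkyne.

In the left-hand molecule, N5 carries a methyl group and a formal negative charge. Its neighbour N9 carries a formal positive charge and is triply bonded to C6. C6 bears a phenyl ring, and that ring has a nitro group para to C6. The reacting unit of this molecule is the chain of three atoms N5, N9 and C6, with the two groups at its ends.

What does the other molecule bring? Its triple bond is C3-C2. C3 bears a methyl group. C2 bears a difluoromethyl group, a carbon with two fluorines and one hydrogen. The two alkyne carbons thus carry different groups.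

Which atom meets which? The labels pair C6 with C3 and N5 with C2. Two bonds form, C6-C3 and N5-C2, and each end of the chain finds its own alkyne carbon.

What is new in the product? A five-membered ring closes from N5, N9, C6, C3 and C2. N5 and N9 carry no formal charge in the product, and N9 is the one ring atom that bears a lone ring position with nothing attached. C6-N9 and C3-C2, triple bonds as drawn, now stand in that ring.

Geometries from B3LYP-D3(BJ)/def2-SVP; on them electronic energies in the gas phase, barriers from the complex of the two partners.

15.4 kcal/mol at M06-2X/def2-TZVP, 13.4 kcal/mol at ωB97M-V/def2-TZVP: this step's barrier moves by -2.0 kcal/mol between the two.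

That move has a median of -1.3 kcal/mol in its class (121 steps computed alike) and runs from -1.9 kcal/mol to -0.9 kcal/mol in eight of ten: this step lies under the lower end of that span.

For a next step computed alike expect the barrier at ωB97M-V/def2-TZVP within 0.6 kcal/mol of its barrier at M06-2X/def2-TZVP plus the class's median: it held in eight of ten or more of these steps.

Left as it stands, this step's 15.4 kcal/mol at M06-2X/def2-TZVP lies 2.0 kcal/mol from its barrier at ωB97M-V/def2-TZVP; after the median is added the sum, 14.1 kcal/mol, stands 0.7 kcal/mol away, outside the allowance.

The 121 steps counted include this step.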